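The two partners are `C=[CH:2][CH:1]=O` and `C/[CH:3]=[CH:5]\N`. In the first, C1 is the aldehyde carbon, bonded to oxygen by a double bond and to C2 by a single bond, and C2 in turn belongs to a terminal vinyl group. In the second, C3 carries a methyl group and C5 carries the amino group, and the two are joined by a double bond. The product `C=[CH:2][C@H:3](C)[C@H:5](N)[CH:1]=O` keeps the aldehyde and the vinyl group, yet they no longer sit next to each other. C5-C1 forms, C3-C2 forms, C1-C2 breaks, and C5-C3 drops to a single bond. The two carbon atoms of the amine partner thus come to stand between the aldehyde carbon and the vinyl carbon, and the reacting atoms make up a ring of four atoms at the transition state.

From the structures alone, the forecaster reasoned that the amino group would make C5 the attacking end (a mistaken premise, since in an enamine the nucleophilic carbon is the far one, here C3) and that C1 would be the carbon that receives it. It reasoned that the union of C5 with C1 would come first and that the vinyl group would then migrate from C1 to C3. Within that migration the forecaster expected the loss of C1-C2 to lead and the closing of C3-C2 to come behind it. The forecaster pictured a single transition state on a path that would nevertheless run in two stages. Since the migration was thought to be the costly part, the transition state should lie late on the path. The forecaster argued that the missing solvent would make the charge separation costly, and that the amino and carbonyl groups would keep the cost within bounds.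

Two conventions are needed for what comes next. On the bonds, by bond order is meant the Wiberg bond order in the IAO basis. On the energies, unless something else is named, an energy here is an electronic energy at B3LYP-D3(BJ)/def2-SVP in the gas phase, and a barrier is counted from the complex of the two partners.

The place to look on the path is its top, where all three forming or breaking bonds of the four-membered ring are in play: at 54% of the stretch of the path in which the bonds change the electronic energy at B3LYP-D3(BJ)/def2-SVP in the gas phase is 62.4 kcal/mol above the complex of the two partners, with C5-C1 at 1.65 Å (bond order 0.75), C3-C2 at 1.98 Å (0.43), C1-C2 at 1.68 Å (0.71). For the position of that point, the blind forecast that the transition state would be late does not hold: judged by how far the bond changes have come, the transition state is central. The sequence of the two new bonds is settled by the calculation: along the path C3-C2 lags behind C5-C1. The breaking bond stands in the same relation to the bond at the aldehyde carbon, for along the path C1-C2 lags behind C5-C1. The blind forecast that C1-C2 would change before C3-C2 along the path has the numbers leaning against it: they put C3-C2 ahead, though not by enough on every measure for a firm call. As to the form of the path as a whole, the forecast that the path would run in two stages does not hold: the path has a single stage.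

What remains to be examined is the product end, where the question is how C2 stands between its old neighbour C1 and its new neighbour C3: at 97% of the stretch of the path in which the bonds change the electronic energy at B3LYP-D3(BJ)/def2-SVP in the gas phase is 19.1 kcal/mol above the complex of the two partners, with C5-C1 at 1.52 Å (bond order 0.95), C3-C2 at 1.62 Å (0.95), C1-C2 at 2.17 Å (0.10).

The height of the climb is the last matter. The optimised structures yield a barrier in electronic energy above the complex of the two partners at B3LYP-D3(BJ)/def2-SVP in the gas phase that comes to 62.4 kcal/mol. A single-point evaluation on the same geometries returns a barrier in electronic energy above the complex of the two partners at ωB97M-V/def2-TZVP//B3LYP-D3(BJ)/def2-SVP in the gas phase that comes to 62.5 kcal/mol. Against the first of these figures, the blind forecast of 38.0 kcal/mol for the barrier in electronic energy above the complex of the two partners at B3LYP-D3(BJ)/def2-SVP in the gas phase lies 24.4 kcal/mol under the calculated value.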